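Read the drawing with me and look at what sits on the reacting atoms: `C[C:7]([O:5][C@H:1](C(F)F)[CH:4]=[CH2:8])=[CH2:6]>>C[C:7](=[O:5])[CH2:6][CH2:8]/[CH:4]=[CH:1]\C(F)F`. As drawn, from left to right, this step is a Claisen-type [3,3]-sigmatropic rearrangement of an allyl vinyl or allyl aryl ether, sulfide or amine.

What do you find on the left? An ether, with O5 joining C7 and C1. C7 carries a methyl group and is double-bonded to the methylene carbon C6. C1 is a stereocentre: it carries one hydrogen, a difluoromethyl group and the alkene carbon C4, whose double bond runs to the methylene end C8. And on the right? A ketone with its carbonyl at C7, and an alkene between C4 and C1. Which bonds change? C6-C8 forms, joining the two methylene ends. O5-C1 breaks. C7-O5 rises to a double bond, and C6-C7 drops to a single bond. C1-C4 rises to a double bond, and C4-C8 drops to a single bond. That new alkene is drawn cis, with C8 on C4 and the difluoromethyl group on C1. You can see that C1, the stereocentre on the left, is an alkene carbon on the right.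

The structures are the gas-phase ones throughout, and a solvent model is laid on them in single-point calculations; every barrier is taken from the reactant at its lowest located minimum; all barriers rest on electronic energies from B3LYP-D3(BJ)/def2-SVP. For this step a barrier of 26.7 kcal/mol in the gas phase stands beside one of 26.5 kcal/mol in a conductor-like polarizable continuum model of toluene, a shift of -0.2 kcal/mol with the change of medium. Across the 2,229 steps counted in this class, the same change of medium shifts the barrier by -0.6 kcal/mol in the median, and by -1.1 kcal/mol to -0.1 kcal/mol in eight of ten; this step belongs to those counted and lies within that span. When a further step of the class is taken up, to get the barrier in the conductor-like model of toluene, take 0.6 kcal/mol off the one in the gas phase; the margin on that is 0.5 kcal/mol, the span's greatest distance from the median; the margin speaks of the shift alone and leaves open whether the continuum model is right; the margin of this class is larger than half of its median shift (0.5 kcal/mol against 0.6 kcal/mol): in eight of ten counted steps the barrier shifts the same way, by -1.1 kcal/mol at one end and -0.1 kcal/mol at the other. Worked through for this step, 26.7 kcal/mol less 0.6 kcal/mol equals 26.1 kcal/mol; the calculation in the conductor-like model of toluene gives 26.5 kcal/mol; the gap, 0.4 kcal/mol, lies inside the margin; with nothing taken off the gap would be 0.2 kcal/mol: on this step the rule does worse than leaving the barrier as it is.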